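Start with what stands on and next to the reacting atoms in the reaction as drawn: `N#CC1=CC(=O)[CH:2]=[CH:1]C1=O.FC(F)(F)[C:7](=[O:3])[O:10][OH:5]>>N#CC1=CC(=O)[C@H:2]2[C@@H:1](C1=O)[O:5]2.FC(F)(F)[C:7]([OH:3])=[O:10]`. The step drawn here, read from left to right, is an epoxidation of an alkene by a peracid (the Prilezhaev reaction).

The alkene is `N#CC1=CC(=O)[CH:2]=[CH:1]C1=O`, a benzoquinone carrying one cyano group. Its ring has six carbons, two of them ketone carbonyls facing each other across the ring, and two carbon-carbon double bonds. The double bond that reacts joins C1 and C2. Each of these carbons carries one hydrogen and is bonded to one of the ring carbonyl carbons. The cyano group stands on the other double bond, on the ring carbon bonded to the carbonyl carbon next to C1.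

The peracid is `[O:3]=[C:7]([O:10][OH:5])C(F)(F)F`, trifluoroperacetic acid. Its carbonyl carbon C7 carries the trifluoromethyl group, the doubly bonded O3 and the singly bonded O10. O10 is joined to O5, and O5 bears H5.

O5 is the oxygen handed over to the alkene: the O5-O10 bond breaks, and the new bonds C1-O5 and C2-O5 form, while C2-C1 drops to a single bond. H5 passes to the other end of the peracid in the same step: O5-H5 breaks and H5-O3 forms. Within that carboxyl unit, C7-O3 drops to a single bond and O10-C7 rises to a double bond.

The new feature of the product `N#CC1=CC(=O)[C@@H:2]2[O:5][C@@H:1]2C1=O` is a three-membered ring of C1, C2 and O5, with each of those carbons now bearing O5 and its one hydrogen. The peracid leaves as trifluoroacetic acid, `[O:10]=[C:7]([OH:3])C(F)(F)F`, with the former H5 on O3.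

The geometries come from B3LYP-D3(BJ)/def2-SVP; the barriers, electronic energies in the gas phase, count from the separated molecules. This step's barrier reads 19.2 kcal/mol at B3LYP/def2-SVP and 14.9 kcal/mol at B3LYP-D3(BJ)/def2-SVP, a move by -4.3 kcal/mol. For that change the class's median is -4.3 kcal/mol over 149 steps computed alike; eight of ten lie between -5.4 kcal/mol and -3.5 kcal/mol; this step lies inside that span. In eight of ten or more of these steps the class's median, added to the barrier at B3LYP/def2-SVP, gave the barrier at B3LYP-D3(BJ)/def2-SVP to within 1.1 kcal/mol: on a next step of the class computed alike allow for that much. On this step itself 19.2 kcal/mol with the median added gives 14.9 kcal/mol, 0.0 kcal/mol from the 14.9 kcal/mol at B3LYP-D3(BJ)/def2-SVP: within that allowance.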